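`CS/[CH:6]=[CH:4]/[CH:1]=[CH2:5].CC(=O)OC[CH:8]=[O:7]>>CS[C@H:6]1[CH:4]=[CH:1][CH2:5][O:7][C@@H:8]1COC(C)=O`

`CS/[CH:6]=[CH:4]/[CH:1]=[CH2:5].C1COC([CH:8]=[O:7])O1>>CS[C@@H:6]1[CH:4]=[CH:1][CH2:5][O:7][C@H:8]1C1OCCO1`

Taken from left to right as drawn, each of the two reactions is a hetero-Diels-Alder reaction of a diene with a heterodienophile.

Both reactions share one diene and one reacting aldehyde unit. The left-hand side of each holds the chain C6, C4, C1, C5, with a methylthio group on C6, and a second molecule carrying the carbon-oxygen double bond C8-O7. The right-hand side of each holds one molecule, whose six-membered ring runs through C6, C4, C1, C5, O7 and C8. Two bonds are new on the right: C6-C8 forms between the sulfur-bearing end of the chain and the aldehyde carbon, and C5-O7 forms between the methylene end and the aldehyde oxygen. C6-C4, C1-C5 and C8-O7 each drops to a single bond, and C4-C1 rises to a double bond. The changed group stands on C8. In the acetoxymethyl member it is attached through a methylene carbon that carries the acetate oxygen; in the 1,3-dioxolan-2-yl member it is attached through the carbon of a five-membered ring, between that ring's two oxygens. On the left-hand side the group sits on the aldehyde carbon, on the right-hand side on the ring carbon C8: in each case directly on an atom whose bonds change.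

Which member has the lower, that is the more negative, reaction energy is said only for differences above 1.0 kcal/mol; the reaction energies compared are electronic ones, for the gas phase; for both members the reaction energy is taken between the separate, relaxed molecules of the two sides, right-hand side less left-hand side; at neither level is a structure relaxed again: reactants and products stand as optimised at B3LYP-D3(BJ)/def2-SVP.

The acetoxymethyl member has a reaction energy of -28.6 kcal/mol at B3LYP-D3(BJ)/def2-SVP, the 1,3-dioxolan-2-yl member one of -30.6 kcal/mol; the two differ by 2.0 kcal/mol, with the 1,3-dioxolan-2-yl member the lower.

The acetoxymethyl member's reaction energy at ωB97M-V/def2-TZVP amounts to -27.5 kcal/mol, the 1,3-dioxolan-2-yl member's to -30.7 kcal/mol; the two differ by 3.2 kcal/mol, with the 1,3-dioxolan-2-yl member the lower.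

Subtracting the acetoxymethyl member's reaction energy from the 1,3-dioxolan-2-yl member's gives the energy of a formal exchange: the 1,3-dioxolan-2-yl member's reaction forwards, the acetoxymethyl member's backwards.

As the level changes, the acetoxymethyl member's reaction energy shifts by +1.1 kcal/mol, the 1,3-dioxolan-2-yl member's by -0.1 kcal/mol; the difference was -2.0 kcal/mol and becomes -3.2 kcal/mol: a change of 1.2 kcal/mol.

For this class the count runs over 1,499 pairs, which draw on 1,358 reactions: the median sizes are 1.3 kcal/mol for the shift of a reaction energy and 0.5 kcal/mol for the change of a difference; in eight pairs out of ten the change stays at 1.3 kcal/mol or less; for the 1,075 pairs that can be ranked at B3LYP-D3(BJ)/def2-SVP, the ranking at ωB97M-V/def2-TZVP is the same in 960, reversed in 2 and too close to call in 113; this pair was itself counted for the class.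

In the case of one more pair from this class, take the difference at ωB97M-V/def2-TZVP to be its value at B3LYP-D3(BJ)/def2-SVP: within 1.3 kcal/mol of that value eight times out of ten; the lower member stays the lower in 960 of 1,075 pairs that can be ranked; a difference changes by 0.5 kcal/mol in the median, a reaction energy on its own shifts by 1.3 kcal/mol: at least twice as much; the counts compare one setting with the other and give no verdict on either level.

In this pair the difference changes by 1.2 kcal/mol, within the rule's 1.3 kcal/mol; the ranking is the same both times: the 1,3-dioxolan-2-yl member lies lower at B3LYP-D3(BJ)/def2-SVP and at ωB97M-V/def2-TZVP.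

How often such an estimate holds was counted on some computed cases of the class; for further cases it may hold less often.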